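`CC(C)[CH2:7][C:4]([N-:9][O:6][C:3](C)=O)=[O:1]`

The reactant carries its formal negative charge on N9, and both neighbours of N9 are reacting atoms. One is the carbonyl carbon C4, which is double-bonded to O1. The other is O6, which is bonded in turn to C3, the carbonyl carbon of an acetyl group. Besides O1 and N9, C4 bears the methylene carbon C7, the point of attachment of an isobutyl group. The reaction as drawn is `CC(C)[CH2:7][C:4]([N-:9][O:6][C:3](C)=O)=[O:1]>>C[C:3](=O)[O-:6].CC(C)[CH2:7][N:9]=[C:4]=[O:1]`.

The step drawn here, read from left to right, is a Lossen rearrangement of an O-acyl hydroxamate anion to an isocyanate and a carboxylate ion.

Comparing the two sides of the drawing gives the bond changes. C7-N9 is a new bond. C7-C4 breaks, and N9-O6 breaks. The isobutyl group therefore changes partner: its C7 is bonded to C4 on the left and to N9 on the right. O6 stays with C3 in the carboxylate `CC(=O)[O-]`, which now holds the formal negative charge. N9 stands between C7 and C4 in the isocyanate `CC(C)[CH2:7][N:9]=[C:4]=[O:1]`. There, C4-N9 rises to a double bond, and O1 remains on C4.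

What the drawing leaves open concerns the path: where the transition state stands, how high it is, and how the three bonds share out their changes. For these matters the path itself has to be followed, and two conventions apply. Unless something else is named, an energy here is an electronic energy at B3LYP-D3(BJ)/ma-def2-SVP (with p functions on hydrogen) in a conductor-like polarizable continuum model of water, and a barrier is counted from the minimum at the reactant end of the path; the geometries were optimised in that medium too. Bond orders are Wiberg bond orders in the IAO basis and charges are IAO charges.

Three distances carry the account, those of C7-N9, C7-C4 and N9-O6. 4% into the stretch of the path in which the bonds change, the electronic energy at B3LYP-D3(BJ)/ma-def2-SVP (with p functions on hydrogen) in a conductor-like polarizable continuum model of water stands at 10.2 kcal/mol above the minimum at the reactant end of the path; C7-N9 is 2.35 Å long (bond order 0.03), C7-C4 is 1.56 Å long (0.92), N9-O6 is 1.67 Å long (0.78).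

Where on this stretch does the transition state lie? The transition state comes at 43% of the stretch of the path in which the bonds change.

How high does it stand? The calculation arrives at a barrier in electronic energy above the minimum at the reactant end of the path at B3LYP-D3(BJ)/ma-def2-SVP (with p functions on hydrogen) in a conductor-like polarizable continuum model of water that comes to 26.5 kcal/mol. Beside it stands a barrier in electronic energy above the minimum at the reactant end of the path at ωB97M-V/def2-TZVP//B3LYP-D3(BJ)/ma-def2-SVP (with p functions on hydrogen) in a conductor-like polarizable continuum model of water that comes to 29.7 kcal/mol.

How far have the bond changes come at that saddle point? Judged by how far the bond changes have come at the transition state, 49% on average (under 40% early, over 60% late), the transition state is central; the per cent of the stretch says where it lies on the way, which is another measure.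

Do C7-N9, C7-C4 and N9-O6 change together or one after the other? Along the path N9-O6 changes before C7-N9, and along the path N9-O6 changes before C7-C4.

And at the transition state itself, how does N9-O6 stand against the other two? At the transition state, C7-N9 is less advanced than N9-O6, and N9-O6 is further along than C7-C4 at the transition state. The path has a single stage.

Back now to the same three bonds, with C7 and N9 in view. 76% into the stretch of the path in which the bonds change, the electronic energy at B3LYP-D3(BJ)/ma-def2-SVP (with p functions on hydrogen) in a conductor-like polarizable continuum model of water stands at 3.6 kcal/mol above the minimum at the reactant end of the path; C7-N9 is 1.72 Å long (bond order 0.72), C7-C4 is 2.02 Å long (0.15), N9-O6 is 2.57 Å long (0.01). The point at 76% of that stretch is not the path's end: its energy stands 36.3 kcal/mol above the minimum at the product end of the path. The calculation finds a reaction energy of -32.7 kcal/mol in electronic energy between the minima at the two ends of the path at B3LYP-D3(BJ)/ma-def2-SVP (with p functions on hydrogen) in a conductor-like polarizable continuum model of water.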